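`C#[C:6][CH:1](C=C)[C-:7]=[NH2+:3]`

An ethynyl group, attached through C6, the inner carbon of its triple bond, sits on C1 beside a vinyl group and one hydrogen in the step `C#[C:6][CH:1](C=C)[C-:7]=[NH2+:3]>>C#[C:6]/[C:7]([NH2:3])=[CH:1]/C=C`. A class here gathers steps in which the same bonds change; in this step a carbon-carbon bond forms, a carbon-carbon bond breaks, a carbon-carbon single bond becomes a double bond and a carbon-nitrogen double bond becomes a single bond; its fellow members are steps that start from one molecule, from a public data set, recomputed here. The sorting looks at the changing bonds and at which of them share an atom, at nothing beyond in the molecule; the members hold up to 10 non-hydrogen atoms. The reactant is a single neutral molecule that carries two formal charges. The fourth neighbour of C1 is C7, a carbon with a formal negative charge and no hydrogen. C7 is doubly bonded to N3, which carries two hydrogens and a formal positive charge. In the step the ethynyl group changes its point of attachment from C1 to the neighbouring C7. The C1-C6 bond breaks and the C7-C6 bond forms. The C7-N3 bond drops to a single bond, and the C7-C1 bond rises to a double bond. At the saddle point C1, C6 and C7 form a three-membered ring, and N3 lies outside it. The product is an open-chain amine with no formal charges: C7 now bears the amino group and the ethynyl group, while C1 keeps its hydrogen and the vinyl group across the new carbon-carbon double bond. Gas phase, electronic energies, barriers from the minimum at the reactant end of the path; the geometries come from B3LYP-D3(BJ)/def2-SVP. Between B3LYP-D3(BJ)/def2-SVP and ωB97M-V/def2-TZVP this step's barrier moves by +7.7 kcal/mol: from 26.0 kcal/mol to 33.7 kcal/mol. For that change the class's median is +3.5 kcal/mol over 137 steps computed alike; eight of ten lie between +1.8 kcal/mol and +5.4 kcal/mol; this step lies over the upper end of that span. A next step of this class computed alike: its barrier at B3LYP-D3(BJ)/def2-SVP plus the class's median, give or take 1.9 kcal/mol, is what to expect at ωB97M-V/def2-TZVP: it held in eight of ten or more of these steps. Left as it stands, this step's 26.0 kcal/mol at B3LYP-D3(BJ)/def2-SVP lies 7.7 kcal/mol from its barrier at ωB97M-V/def2-TZVP; adding the median gives 29.5 kcal/mol and leaves 4.2 kcal/mol: outside the allowance. This step is itself among the 137 steps counted.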